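The bonds to make and to break stand in the drawing itself, `COC[SiH2:5][N:4](C)[C:1](C)=[O:2]>>COC[SiH2:5][O:2]/[C:1](C)=[N:4]/C`: Si5-O2 forms and Si5-N4 breaks.

What happens to the rest of the skeleton? On the left, N4 carries a methyl group, Si5 and C1, while C1 carries a methyl group and the doubly bonded O2. On the right, Si5 sits on O2, and N4 and C1 each still hold their methyl groups. In the drawn product, N4-C1 rises to a double bond and C1-O2 drops to a single bond. The silicon keeps its two hydrogens and its methoxymethyl chain at both ends. As drawn, from left to right, this step is a 1,3-shift of a silyl group from nitrogen to oxygen.

Which structures carry the energies? The saddle point and the minima on both sides were optimised at B3LYP-D3(BJ)/def2-SVP, the geometry's own level. The levels B3LYP/def2-SVP, B3LYP-D3(BJ)/6-31G(d), B3LYP/6-31G(d) and ωB97X-D/def2-SVP are single points on those geometries.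

That leaves two open questions. How far does the barrier differ from level to level, and how far does the reaction energy differ? The setting, unless another is named: electronic energy, B3LYP-D3(BJ)/def2-SVP, the gas phase, with a barrier measured from the reactant at its lowest located minimum.

What does each change of level do to the barrier? Take the dispersion term on its own. At B3LYP-D3(BJ)/def2-SVP, in electronic energy, the D3(BJ) dispersion term moves the barrier, counted from the reactant at its lowest located minimum, by 0.4 kcal/mol: the two values count as about the same. Now the basis set: the next level keeps the dispersion term and takes another basis set. From B3LYP-D3(BJ)/def2-SVP to B3LYP-D3(BJ)/6-31G(d)//B3LYP-D3(BJ)/def2-SVP the barrier, counted from the reactant at its lowest located minimum, falls by 1.3 kcal/mol; both barriers are in electronic energy in the gas phase. The change after that touches both of these respects. From B3LYP-D3(BJ)/def2-SVP to B3LYP/6-31G(d)//B3LYP-D3(BJ)/def2-SVP the barrier, counted from the reactant at its lowest located minimum, falls by 1.7 kcal/mol; both barriers are in electronic energy in the gas phase. The last change keeps the basis set and brings in another functional. From B3LYP-D3(BJ)/def2-SVP to ωB97X-D/def2-SVP//B3LYP-D3(BJ)/def2-SVP the barrier, counted from the reactant at its lowest located minimum, moves by 0.1 kcal/mol: the two values count as about the same; both barriers are in electronic energy in the gas phase.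

How high is the saddle point itself, level by level? For the passage from N4 to O2, the calculation gives a 16.2 kcal/mol barrier at B3LYP-D3(BJ)/def2-SVP in the gas phase, in electronic energy, above the reactant at its lowest located minimum. Next comes a 15.8 kcal/mol barrier at B3LYP/def2-SVP//B3LYP-D3(BJ)/def2-SVP in the gas phase, in electronic energy, above the reactant at its lowest located minimum. The third entry is a 14.9 kcal/mol barrier at B3LYP-D3(BJ)/6-31G(d)//B3LYP-D3(BJ)/def2-SVP in the gas phase, in electronic energy, above the reactant at its lowest located minimum. The fourth is a 14.5 kcal/mol barrier at B3LYP/6-31G(d)//B3LYP-D3(BJ)/def2-SVP in the gas phase, in electronic energy, above the reactant at its lowest located minimum. The series closes with a 16.1 kcal/mol barrier at ωB97X-D/def2-SVP//B3LYP-D3(BJ)/def2-SVP in the gas phase, in electronic energy, above the reactant at its lowest located minimum.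

What separates the two ends of the step? The levels come in the same order here. The computed starting value is a 7.3 kcal/mol reaction energy at B3LYP-D3(BJ)/def2-SVP in the gas phase, in electronic energy, between the reactant and the product, each at its lowest located minimum. Next comes a 6.5 kcal/mol reaction energy at B3LYP/def2-SVP//B3LYP-D3(BJ)/def2-SVP in the gas phase, in electronic energy, between the reactant and the product, each at its lowest located minimum. The third entry is a 5.8 kcal/mol reaction energy at B3LYP-D3(BJ)/6-31G(d)//B3LYP-D3(BJ)/def2-SVP in the gas phase, in electronic energy, between the reactant and the product, each at its lowest located minimum. The fourth is a 5.0 kcal/mol reaction energy at B3LYP/6-31G(d)//B3LYP-D3(BJ)/def2-SVP in the gas phase, in electronic energy, between the reactant and the product, each at its lowest located minimum. The series closes with an 8.8 kcal/mol reaction energy at ωB97X-D/def2-SVP//B3LYP-D3(BJ)/def2-SVP in the gas phase, in electronic energy, between the reactant and the product, each at its lowest located minimum.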